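Start with what the drawing tells you: `O=C1CC[N+:2](=[CH2:8])[N-:4]1.CO[C:9](C)=[CH2:5]>>CO[C@:9]1(C)[CH2:8][N:2]2CCC(=O)[N:4]2[CH2:5]1`. In the ring molecule N2 bears the formal positive charge and the exocyclic methylene C8, while N4 bears the formal negative charge and sits next to the ring carbonyl. On the alkene, C9 carries a methoxy group and a methyl group, and C5 is a bare methylene end. As drawn, from left to right, this step is a 1,3-dipolar cycloaddition of an azomethine imine to an alkene. Which bonds change? C8-C9 forms and N4-C5 forms, while C8-N2 drops to a single bond and C9-C5 drops to a single bond.

How high should the barrier be, from the structures alone? The forecaster reasoned that C5 should be the nucleophilic end of the alkene and C8 the electrophilic end of the dipole. The forecaster reasoned that a polar match would join those two atoms. The forecaster thought the pairing as drawn ran the other way. The forecaster expected the methyl and methoxy groups on C9 to add a further cost. The forecaster concluded that both effects should push the barrier up. And the energy of the whole step? The forecaster reasoned that trading two pi bonds for two sigma bonds and losing the delocalised dipole should make the step strongly downhill. The forecaster thought the fused bicycle would give a part of that back.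

Now for the numbers. To keep them straight, unless the sentence names something else, read every energy as electronic energy at ωB97M-V/def2-TZVP on geometries from B3LYP-D3(BJ)/def2-SVP in the gas phase and every barrier as measured from the separated molecules. What do you get for this saddle point? The calculation finds a barrier that comes to 19.2 kcal/mol in electronic energy above the separated molecules at ωB97M-V/def2-TZVP//B3LYP-D3(BJ)/def2-SVP in the gas phase. The blind forecast of 16.0 kcal/mol for the barrier in electronic energy above the separated molecules at ωB97M-V/def2-TZVP//B3LYP-D3(BJ)/def2-SVP in the gas phase came out 3.2 kcal/mol too low.

But where does a count begin? The same saddle point also carries a barrier that comes to 27.1 kcal/mol in electronic energy above the complex of the two partners at ωB97M-V/def2-TZVP//B3LYP-D3(BJ)/def2-SVP in the gas phase. How far apart do the two zeros lie at the level of the geometries themselves? Counted from the complex of the two partners the barrier in electronic energy at B3LYP-D3(BJ)/def2-SVP in the gas phase is 9.8 kcal/mol higher than counted from the separated molecules. Keep basis-set superposition in mind: with a double-zeta basis, partners that sit close use each other's basis functions, so the complex and the saddle point both come out a few kcal/mol too low relative to the separated molecules.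

Now keep the geometries fixed and change the level alone. With the saddle point and the minima on both sides kept as optimised at B3LYP-D3(BJ)/def2-SVP, the barrier in electronic energy above the separated molecules in the gas phase comes to 14.5 kcal/mol at B3LYP-D3(BJ)/def2-SVP, 15.1 kcal/mol at M06-2X/6-31G(d), 18.3 kcal/mol at ωB97X-D/6-311+G(d,p), 21.0 kcal/mol at ωB97X-D/def2-TZVP and 19.2 kcal/mol at ωB97M-V/def2-TZVP. How does each one stand against the geometry's own level? Take them one by one. From B3LYP-D3(BJ)/def2-SVP to M06-2X/6-31G(d)//B3LYP-D3(BJ)/def2-SVP the barrier, counted from the separated molecules, moves by 0.6 kcal/mol: the two values count as about the same; both barriers are in electronic energy in the gas phase. Next, from B3LYP-D3(BJ)/def2-SVP to ωB97X-D/6-311+G(d,p)//B3LYP-D3(BJ)/def2-SVP the barrier, counted from the separated molecules, rises by 3.8 kcal/mol; both barriers are in electronic energy in the gas phase. Then, from B3LYP-D3(BJ)/def2-SVP to ωB97X-D/def2-TZVP//B3LYP-D3(BJ)/def2-SVP the barrier, counted from the separated molecules, rises by 6.5 kcal/mol; both barriers are in electronic energy in the gas phase.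

Where does the step lead? The path ends with a reaction energy that comes to -27.7 kcal/mol in electronic energy between the minima at the two ends of the path at ωB97M-V/def2-TZVP//B3LYP-D3(BJ)/def2-SVP in the gas phase. The calculation also holds a reaction energy that comes to -23.3 kcal/mol in electronic energy between the minima at the two ends of the path at B3LYP-D3(BJ)/def2-SVP in the gas phase. You also get a reaction energy that comes to -39.8 kcal/mol in electronic energy between the separate, relaxed molecules of the two sides at ωB97M-V/def2-TZVP//B3LYP-D3(BJ)/def2-SVP in the gas phase. The blind forecast of -33.0 kcal/mol for the reaction energy in electronic energy between the separate, relaxed molecules of the two sides at ωB97M-V/def2-TZVP//B3LYP-D3(BJ)/def2-SVP in the gas phase came out 6.8 kcal/mol too high.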